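You start with the groups around the reacting atoms in `COC(OC)/[N:6]=[CH:1]/[N:7](C)[C:3](C)=O>>COC(OC)[N:6](/[CH:1]=[N:7]/C)[C:3](C)=O`. What sits on N7? A methyl group and the acetyl group, joined through its carbonyl carbon C3, which also bears a methyl group and the carbonyl oxygen. What sits on N6? A dimethoxymethyl group: a carbon with two methoxy groups and one hydrogen. C1 links the two nitrogens and carries one hydrogen, with a double bond to N6 and a single bond to N7. The step drawn here, read from left to right, is a 1,3-shift of an acyl group between the two nitrogens of an amidine. Which bonds change? C3-N7 breaks, and the new bond C3-N6 forms. C1-N6 drops to a single bond, and N7-C1 rises to a double bond. In the product, `C/[N:7]=[CH:1]/[N:6]([C:3](C)=O)C(OC)OC`, N6 bears the acetyl group beside the dimethoxymethyl group, and N7 is left with the methyl group and C1. Barriers from the reactant at its lowest located minimum, in electronic energy, in the gas phase, on geometries optimised at B3LYP-D3(BJ)/def2-SVP. The barrier of this step: 39.0 kcal/mol at B3LYP-D3(BJ)/def2-SVP; 39.8 kcal/mol at B3LYP-D3(BJ)/def2-TZVP; the move, +0.8 kcal/mol. Its class, 76 steps computed alike, has a median of +0.2 kcal/mol for that change, with eight of ten from -0.5 kcal/mol to +1.0 kcal/mol: this step lies inside that span. A small median move, +0.2 kcal/mol: the allowance is what to mind; for a next step computed alike expect the barrier at B3LYP-D3(BJ)/def2-TZVP within 0.8 kcal/mol of its barrier at B3LYP-D3(BJ)/def2-SVP plus the class's median: of the steps counted, eight of ten or more bear that out. If nothing is added, this step's barrier at B3LYP-D3(BJ)/def2-SVP is 0.8 kcal/mol off the one at B3LYP-D3(BJ)/def2-TZVP; the sum with the median, 39.2 kcal/mol, is 0.6 kcal/mol off, within the allowance. The 76 steps counted include this step.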